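The first molecule, `O=[C:9]=[C:6](Cl)Cl`, carries two chlorine atoms on C6. C6 is doubly bonded to C9, and C9 is doubly bonded to an oxygen atom in turn. The second molecule, `[O:3]=[CH:5]C1OCCO1`, has its aldehyde group at C5 and O3, and C5 is attached to a ring carbon that lies between two ring oxygen atoms. That ring has five members. C6-C5 is a new bond and C9-O3 is a new bond. C6-C9 drops to a single bond, and C5-O3 drops to a single bond. The product contains a four-membered ring with one oxygen atom in it.

How high is the barrier of this step, and which of several correct numbers deserves that name? Barriers are counted from the separated molecules; unless something else is named they are given in electronic energy, in the gas phase, at ωB97M-V/def2-TZVP//B3LYP-D3(BJ)/def2-SVP. On that footing the step has a 19.8 kcal/mol barrier in electronic energy above the separated molecules at ωB97M-V/def2-TZVP//B3LYP-D3(BJ)/def2-SVP in the gas phase.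

What does the same saddle point look like once the vibrations enter? Zero-point energy comes next, with a 20.7 kcal/mol barrier in electronic energy with zero-point energy above the separated molecules at ωB97M-V/def2-TZVP//B3LYP-D3(BJ)/def2-SVP in the gas phase. Then stands a 20.1 kcal/mol barrier in enthalpy above the separated molecules at ωB97M-V/def2-TZVP//B3LYP-D3(BJ)/def2-SVP in the gas phase.

Where does free energy place it? The calculation arrives at a 33.1 kcal/mol barrier in free energy (harmonic, 1 atm) above the separated molecules at ωB97M-V/def2-TZVP//B3LYP-D3(BJ)/def2-SVP in the gas phase. A separate treatment of the low modes gives a 34.2 kcal/mol barrier in free energy (low modes after Grimme, 1 atm) above the separated molecules at ωB97M-V/def2-TZVP//B3LYP-D3(BJ)/def2-SVP in the gas phase.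

Which standard state applies? For a free energy of dissolved molecules, the standard state is the reference concentration at which each species is taken to be present, in place of a reference pressure. On this footing the step has a 31.3 kcal/mol barrier in free energy (harmonic, 1 M) above the separated molecules at ωB97M-V/def2-TZVP//B3LYP-D3(BJ)/def2-SVP in the gas phase. Its counterpart is a 32.3 kcal/mol barrier in free energy (low modes after Grimme, 1 M) above the separated molecules at ωB97M-V/def2-TZVP//B3LYP-D3(BJ)/def2-SVP in the gas phase.

From where should the count start? There is a second zero on the way to the saddle point, where the two partners have met. This zero gives the step a 23.3 kcal/mol barrier in electronic energy above the complex of the two partners at ωB97M-V/def2-TZVP//B3LYP-D3(BJ)/def2-SVP in the gas phase. The free-energy counterpart is a 27.7 kcal/mol barrier in free energy (harmonic, 1 M) above the complex of the two partners at ωB97M-V/def2-TZVP//B3LYP-D3(BJ)/def2-SVP in the gas phase. For the two zeros, counted from the complex of the two partners the barrier in electronic energy at B3LYP-D3(BJ)/def2-SVP in the gas phase is 5.8 kcal/mol higher than counted from the separated molecules. Keep basis-set superposition in mind: with a double-zeta basis, partners that sit close use each other's basis functions, so the complex and the saddle point both come out a few kcal/mol too low relative to the separated molecules.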